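Which bonds have to be made and broken, atom by atom, in `Clc1cccc([C:6]([CH:10]=[C:3]=[O:2])=[O:4])c1.FC(F)(F)[CH:9]=[O:8]>>FC(F)(F)[C@H:9]1[O:4][C:6](c2cccc(Cl)c2)=[CH:10][C:3](=[O:2])[O:8]1`? The step drawn here, read from left to right, is a [4+2] cycloaddition of an alpha-oxoketene with a carbonyl compound to a 1,3-dioxin-4-one.

O4-C9 and C3-O8 have to be made, and no bond breaks. The left side holds two molecules. One, `[O:2]=[C:3]=[CH:10][C:6](=[O:4])c1cccc(Cl)c1`, is the ketene, and its chain runs O2, C3, C10, C6, O4: O2 is double-bonded to C3, C3 is double-bonded to C10, and C10 carries one hydrogen and is singly bonded to C6. C6 is a ketone carbon, with O4 as its oxygen and a phenyl ring as its other substituent; that ring has a chlorine meta to C6. The other molecule, `[O:8]=[CH:9]C(F)(F)F`, is trifluoroacetaldehyde: C9 is the aldehyde carbon, double-bonded to O8, and it bears one hydrogen and a trifluoromethyl group. The right side holds one molecule, `O=C1C=C(c2cccc(Cl)c2)O[C@H](C(F)(F)F)O1`, built on a six-membered ring.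

That ring reads C9, O4, C6, C10, C3, O8. O4-C9 is a new bond from the ketone oxygen to the aldehyde carbon, and C3-O8 is a new bond from the ketene carbon to the aldehyde oxygen. O4-C6 drops to a single bond, C6-C10 rises to a double bond, C10-C3 drops to a single bond, and C9-O8 drops to a single bond. In the product C9 is a stereocentre bound to both ring oxygens, to its hydrogen and to the trifluoromethyl group. C6 carries the chlorinated ring, and C3 is a carbonyl carbon with O2 as its oxygen.

Each reaction energy is taken between the separate, relaxed molecules of the two sides; only the level of the energy changes: the geometries are those of B3LYP-D3(BJ)/def2-SVP; the comparison is of electronic energies in the gas phase. At M06-2X/def2-TZVP this step's reaction energy is -35.3 kcal/mol; at ωB97M-V/def2-TZVP it is -32.8 kcal/mol; that is a shift of +2.5 kcal/mol. Among the 473 steps counted for this class, the shift has a median of +1.9 kcal/mol, eight of ten from +1.2 kcal/mol to +2.5 kcal/mol; this step is among those counted and lies at the upper end of that span. On a further step of the class, the reaction energy at ωB97M-V/def2-TZVP is estimated as the one at M06-2X/def2-TZVP plus 1.9 kcal/mol, with a margin of 0.7 kcal/mol, as far as that span reaches from the median; that margin is on the change of level alone. For this step the rule yields -35.3 kcal/mol plus 1.9 kcal/mol, that is -33.4 kcal/mol; the calculation at ωB97M-V/def2-TZVP has -32.8 kcal/mol, 0.6 kcal/mol away, inside the margin.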